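Notes to self, reading the labelled drawing `CC[C@@:5]1(c2ccncc2)[CH2:3][C:4](=O)[O:6]1>>CC[C:5](c1ccncc1)=[CH2:3].O=[C:4]=[O:6]`: on the left, C5 carries an ethyl group and a pyridine ring, joined through the ring carbon para to the nitrogen, and it also bears the ring oxygen O6; next to it stands C3, a plain methylene; beyond C3 comes C4, the carbonyl carbon, which holds its exocyclic oxygen and O6.

As drawn, from left to right, this step is a loss of carbon dioxide from a beta-lactone ([2+2] cycloreversion to an alkene).

The reactant is a lactone with a four-membered ring, closed by C5, C3, C4 and O6. C5 is a stereocentre and holds no hydrogen. C3 is the one ring atom with hydrogens. The ethyl group and the pyridine ring stay attached to C5 throughout, and the pyridine nitrogen takes part in no bond change as drawn.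

Two bonds break, and both are ring bonds. C3-C4 breaks, which parts the methylene from the carbonyl carbon. C5-O6 breaks, which parts the substituted ring carbon from the ring oxygen. These two bonds are opposite edges of the ring and share no atom. The other two ring bonds survive with a new order: C3-C5 rises to a double bond, and O6-C4 rises to a double bond.

Two molecules come out. One is the alkene `[CH2:3]=[C:5](CC)c1ccncc1`, where C5 now bears the ethyl group, the pyridine ring and the double bond, and C3 is a methylene end. The other is `O=[C:4]=[O:6]`, where C4 bears two double-bonded oxygens, one of them O6. The stereocentre at C5 is gone.

Barriers from the reactant at its lowest located minimum, in electronic energy, in the gas phase, on geometries optimised at B3LYP-D3(BJ)/def2-SVP.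

This step's barrier is 40.6 kcal/mol at M06-2X/def2-TZVP and 40.1 kcal/mol at ωB97M-V/def2-TZVP: it moves by -0.5 kcal/mol.

That move has a median of -0.6 kcal/mol in its class (167 steps computed alike) and runs from -1.2 kcal/mol to 0.0 kcal/mol in eight of ten: this step lies inside that span.

What to allow for on a next step of this class computed alike: 0.6 kcal/mol around the barrier at M06-2X/def2-TZVP with the class's median added, as in eight of ten or more of these steps.

This step's own sum, 40.0 kcal/mol, misses its barrier at ωB97M-V/def2-TZVP by 0.1 kcal/mol: within the allowance; taken as it is, the barrier at M06-2X/def2-TZVP misses that at ωB97M-V/def2-TZVP by 0.5 kcal/mol; this step is one of the 167 steps counted.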